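Two molecules stand at the start of both paths: the azide `N#CC[N:2]=[N+:9]=[N-:3]` and the alkyne `Fc1ccc(C[C:1]#[CH:7])cc1`. In the azide, N2 carries the cyanomethyl group, N3 is the terminal nitrogen, and N9 stands between them. In the alkyne, C1 carries the fluorobenzyl group and C7 carries hydrogen. Each end of the azide chain has to meet one end of the triple bond, and there are two ways to pair them.

On the substituted carbon at substituted nitrogen path the pairing is `N#CC[N:2]=[N+:9]=[N-:3].Fc1ccc(C[C:1]#[CH:7])cc1>>N#CC[n:2]1[n:9][n:3][cH:7][c:1]1Cc1ccc(F)cc1`. N2-C1 forms and N3-C7 forms, and the product `N#CC[n:2]1[n:9][n:3][cH:7][c:1]1Cc1ccc(F)cc1` has the fluorobenzyl group on the ring carbon bonded to N2. On the substituted carbon at terminal nitrogen path the pairing is `N#CC[N:2]=[N+:9]=[N-:3].Fc1ccc(C[C:1]#[CH:7])cc1>>N#CC[n:2]1[n:9][n:3][c:1](Cc2ccc(F)cc2)[cH:7]1`. N2-C7 forms and N3-C1 forms, and the product `N#CC[n:2]1[cH:7][c:1](Cc2ccc(F)cc2)[n:3][n:9]1` has that group on the ring carbon bonded to N3. Either product holds a five-membered ring of three nitrogens and two carbons. What does each transition state look like, how high is each barrier, and what sets the two transition states apart?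

Take the pairing of C1 with N2. Its reacting atoms form a ring of five atoms at the saddle point. The optimised structure shows lengths of 2.26 Å for N2-C1 and 2.12 Å for N3-C7 at the transition state of the substituted carbon at substituted nitrogen path. The bond orders are of Wiberg's kind, in the IAO basis, at B3LYP-D3(BJ)/def2-SVP. On that scale, N2-C1 stands at 19% of its change in bond order at the transition state of the substituted carbon at substituted nitrogen path, and N3-C7 stands at 24% of its change in bond order.

Now the pairing of C1 with N3. The saddle point of this path has lengths of 2.22 Å for N2-C7 and 2.17 Å for N3-C1 at the transition state of the substituted carbon at terminal nitrogen path. N2-C7 stands at 21% of its change in bond order, and N3-C1 stands at 22% of its change in bond order.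

How high does each saddle point stand? Energies need a common footing: the setting, unless another is named: electronic energy, ωB97M-V/def2-TZVP//B3LYP-D3(BJ)/def2-SVP, the gas phase, with a barrier measured from the separated molecules. Both paths start from the same separated molecules. From the substituted carbon at substituted nitrogen path to the substituted carbon at terminal nitrogen path the barrier in electronic energy above the separated molecules at ωB97M-V/def2-TZVP//B3LYP-D3(BJ)/def2-SVP in the gas phase goes up by 3.3 kcal/mol, from 16.1 kcal/mol to 19.4 kcal/mol. With both barriers on the table, the substituted carbon at substituted nitrogen path is favoured over the substituted carbon at terminal nitrogen path, of the paths computed.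

What separates the two saddle points in their geometry? Look at each pair of forming bonds in turn. N2-C1 at the transition state of the substituted carbon at substituted nitrogen path, 2.26 Å, is longer than N3-C7, 2.12 Å. On the other path, N2-C7 at the transition state of the substituted carbon at terminal nitrogen path, 2.22 Å, is longer than N3-C1, 2.17 Å.

And in bond order, how do the two new bonds of the substituted carbon at terminal nitrogen path stand to each other? At the transition state of the substituted carbon at terminal nitrogen path, N3-C1 and N2-C7 are about equally far along.

Where do the saddle points lie along their paths? The transition state is early in both paths.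

What of the products? The reaction energy in electronic energy between the separate, relaxed molecules of the two sides at ωB97M-V/def2-TZVP//B3LYP-D3(BJ)/def2-SVP in the gas phase on the substituted carbon at substituted nitrogen path, -77.2 kcal/mol, is lower than that on the substituted carbon at terminal nitrogen path, -74.2 kcal/mol.

One last question concerns the level used for the geometries: what do the barriers look like there? The barrier in electronic energy above the separated molecules at B3LYP-D3(BJ)/def2-SVP in the gas phase on the substituted carbon at terminal nitrogen path, 13.4 kcal/mol, is higher than that on the substituted carbon at substituted nitrogen path, 9.2 kcal/mol.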